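Start with the groups on the reacting atoms, read off the drawing: `FC(F)(F)c1ccc([C@H:2]([CH3:3])[O:4][CH:7]=[O:1])cc1>>FC(F)(F)c1ccc([CH:2]=[CH2:3])cc1.[O:4]=[CH:7][OH:1]`. The reactant is `[CH3:3][C@H:2]([O:4][CH:7]=[O:1])c1ccc(C(F)(F)F)cc1`, a formate ester of a secondary benzylic alcohol, and C2 is the busy carbon. It carries one hydrogen, the aryl ring, the methyl carbon C3 and the ester oxygen O4, and it is a stereocentre as drawn. The aryl ring has one further substituent, a trifluoromethyl group, para to C2, so that group stands on the ring and on no reacting atom. C3, next to C2, is a plain methyl carbon: three hydrogens, one of them H3, and its bond to C2. O4 links C2 to C7. C7 is the formyl carbon: it bears one hydrogen, O4 and the carbonyl oxygen O1, with no alkyl or aryl group on it. On the right stand `C=Cc1ccc(C(F)(F)F)cc1` and `O=CO`, the substituted styrene and formic acid.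

As drawn, from left to right, this step is an ester pyrolysis (syn elimination of an acid from a carboxylic or carbonic ester).

Now the bookkeeping, atom by atom. H3 starts on C3 and ends on O1: H3-C3 breaks and H3-O1 forms. C2-O4 breaks, which takes the ester oxygen off the benzylic carbon. That makes two bonds broken and one new bond. The other three bonds change order. C3-C2 rises to a double bond, giving the vinyl group of the styrene. In that product C2 carries one hydrogen, the aryl ring and the double bond to C3, and its stereocentre is gone. C3 keeps two of its three hydrogens. O4-C7 rises to a double bond and C7-O1 drops to a single bond. So the two oxygens swap roles around C7: O1, the carbonyl oxygen of the ester, ends up as the hydroxyl oxygen of the acid, and O4, the ester oxygen, ends up as its carbonyl oxygen. C7 keeps its own hydrogen. The aryl ring and its trifluoromethyl group pass through unchanged as drawn. At the saddle point the reacting atoms form a ring of six atoms, running H3, C3, C2, O4, C7, O1 and back to H3.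

At B3LYP-D3(BJ)/def2-SVP in the gas phase: electronic energies, counted from the minimum at the reactant end of the path; a bond's progress is the share made of its change in Wiberg bond order between the path's two ends. 41.7 kcal/mol up to the saddle point, +8.8 kcal/mol from end to end of the path. The saddle point has H3-O1 at 1.39 Å (bond order 0.30), H3-C3 at 1.26 Å (bond order 0.54) and C2-O4 at 2.16 Å (bond order 0.27). On the mean the three forming and breaking bonds have come 51% of their way at the saddle point; the 208 steps of its class computed alike show a median of 53%, eight of ten between 50% and 55%: this step lies at the lower edge of that span, within a point of its end. Halved at the median of their reaction energies, +8.8 kcal/mol, these steps show a median of 52% at the saddle points of the less uphill half and of 53% in the other half: within a point of each other: in this class the two halves do not part; this step is of the less uphill half. Three classes, computed alike and ordered by their median reaction energies, each with that median and, behind it, the median of how far the bonds have come at its saddle points: 633 steps of the kind a 1,3-dipolar cycloaddition of a sulfine (a thiocarbonyl oxide) to an alkyne: -56.9 kcal/mol, 30%; 45 steps of the kind a gas-phase addition of the O-H bond of a single water or alcohol molecule across a carbonyl oxide: -31.3 kcal/mol, 27%; this step's own class, 208 steps: +8.8 kcal/mol, 53%. Within 3 points of the median of this step's class: there lie eight of ten or more of its steps, and so much a next step of the class has to allow for. At the more reliable ωB97M-V/def2-TZVP the median reaction energy for the 1,3-dipolar cycloaddition of a sulfine to an alkyne would be about -49 kcal/mol in place of -56.9 kcal/mol.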